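The bonds to be made, and those that lose order, are read from the atom labels of the reaction as drawn: `[CH2:2]=[S+:3][O-:6].O=[N+]([O-])c1ccc([C:9]#[CH:7])cc1>>O=[N+]([O-])c1ccc([C:9]2=[CH:7][CH2:2][S:3][O:6]2)cc1`. As drawn, from left to right, this step is a 1,3-dipolar cycloaddition of a sulfine (a thiocarbonyl oxide) to an alkyne.

Two bonds have to be made, C2-C7 and O6-C9, and none is broken outright as drawn. The sulfine is a chain of three heavy atoms. C2 is a methylene end, with two hydrogens and a double bond to S3. S3 carries a formal positive charge and a single bond to O6, and O6 carries a formal negative charge. The alkyne has its triple bond between C7 and C9. C7 bears one hydrogen. C9 bears a benzene ring, and on that ring a nitro group stands para to the alkyne. The ring and the nitro group hold none of the labelled bonds that change.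

The orientation as drawn joins the methylene end C2 to the hydrogen-bearing C7, and the oxygen end O6 to the ring-bearing C9. C2-S3 drops to a single bond. C7-C9 drops to a double bond. S3-O6 is drawn as a single bond on both sides of the arrow. The formal charges on S3 and O6 are absent from the drawn product.

New in the product is a five-membered ring of three carbons, one sulfur and one oxygen, in which S3 is a neutral sulfur with two single bonds, O6 links S3 to C9, and C9 keeps the nitro-bearing benzene ring.

B3LYP-D3(BJ)/def2-SVP, gas phase, for energies, geometries and harmonic frequencies alike; in this class two molecules meet at the saddle point, and both barriers count from the separated molecules. Added here is the change in zero-point energy, the energy that a molecule's vibrations keep even at absolute zero. 9.0 kcal/mol in electronic energy, 9.9 kcal/mol with zero-point energy: a correction of +0.9 kcal/mol. 615 reactions of the class are counted: their median correction is +1.0 kcal/mol, and four of five run from +0.7 kcal/mol to +1.3 kcal/mol. A margin of 0.3 kcal/mol around the electronic barrier plus 1.0 kcal/mol took in at least four in five of these reactions: keep it for a further reaction. Here: 10.0 kcal/mol by the sum, 9.9 kcal/mol by the calculation: 0.1 kcal/mol apart, inside the margin. With the geometries unchanged, a better level, ωB97M-V/def2-TZVP, gives this step an electronic barrier of 20.1 kcal/mol.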